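Which number do I quote as the barrier of this step, when one saddle point comes with several?

Start with the drawing, `O=C[C:1]1=[CH:3][C@H:8]([SiH3:4])[CH:9]=[CH:5]1>>O=C[C:1]1=[CH:5][C@@H:9]([SiH3:4])[CH:8]=[CH:3]1`. The molecule holds one ring of five carbons. The silyl group, its silicon labelled Si4, sits on C8, the ring carbon without a double bond. C9 is its neighbour and carries only hydrogen. The formyl group sits on C1, and C3 and C5 stand on either side of C1. Compare the two sides of the arrow. The bond Si4-C8 breaks and Si4-C9 forms. C8-C3 rises to a double bond and C9-C5 drops to a single bond. C5-C1 rises to a double bond and C1-C3 drops to a single bond. The step drawn here, read from left to right, is a [1,5]-sigmatropic shift of a silyl group around a cyclopentadiene ring.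

Two questions stand open. How high is the saddle point above the reactant, and how much does that height change with the kind of energy and with the method?

Energies are given in electronic energy at ωB97M-V/def2-TZVP//B3LYP-D3(BJ)/def2-SVP in the gas phase, unless something else is named, and a barrier is counted from the reactant at its lowest located minimum. On that footing the step has a 12.7 kcal/mol barrier in electronic energy above the reactant at its lowest located minimum at ωB97M-V/def2-TZVP//B3LYP-D3(BJ)/def2-SVP in the gas phase.

Now walk through the kinds of energy, starting from that bare electronic energy. With zero-point energy counted, the step has a 12.5 kcal/mol barrier in electronic energy with zero-point energy above the reactant at its lowest located minimum at ωB97M-V/def2-TZVP//B3LYP-D3(BJ)/def2-SVP in the gas phase. Enthalpy gives a 12.0 kcal/mol barrier in enthalpy above the reactant at its lowest located minimum at ωB97M-V/def2-TZVP//B3LYP-D3(BJ)/def2-SVP in the gas phase. Free energy gives a 13.2 kcal/mol barrier in free energy (harmonic, 1 atm) above the reactant at its lowest located minimum at ωB97M-V/def2-TZVP//B3LYP-D3(BJ)/def2-SVP in the gas phase. The treatment of low modes after Grimme gives each vibration an entropy between that of a harmonic oscillator and that of a free rotor, the closer to the rotor the softer the vibration, while zero-point energy and enthalpy stay harmonic. With that treatment the step has a 13.0 kcal/mol barrier in free energy (low modes after Grimme, 1 atm) above the reactant at its lowest located minimum at ωB97M-V/def2-TZVP//B3LYP-D3(BJ)/def2-SVP in the gas phase. The standard state comes next. Harmonic free energy there gives a 13.2 kcal/mol barrier in free energy (harmonic, 1 M) above the reactant at its lowest located minimum at ωB97M-V/def2-TZVP//B3LYP-D3(BJ)/def2-SVP in the gas phase. The low-mode treatment there gives a 13.0 kcal/mol barrier in free energy (low modes after Grimme, 1 M) above the reactant at its lowest located minimum at ωB97M-V/def2-TZVP//B3LYP-D3(BJ)/def2-SVP in the gas phase. And the whole walk, from the bare energy to that final kind? Going from electronic energy to free energy (low modes after Grimme, 1 M) at B3LYP-D3(BJ)/def2-SVP in the gas phase moves the barrier, counted from the reactant at its lowest located minimum, by 0.4 kcal/mol, which counts as about the same.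

Now keep the geometries and change the method: how high is the barrier then? Keeping the structures of the saddle point and of the minima on both sides as B3LYP-D3(BJ)/def2-SVP gave them, the barrier in electronic energy above the reactant at its lowest located minimum in the gas phase is 14.2 kcal/mol at B3LYP-D3(BJ)/def2-SVP, 14.2 kcal/mol at B3LYP-D3(BJ)/def2-TZVP, 12.4 kcal/mol at M06-2X/6-311+G(d,p) and 12.7 kcal/mol at ωB97M-V/def2-TZVP. Two shifts set these against the method that built the geometries. In electronic energy in the gas phase, the change from B3LYP-D3(BJ)/def2-SVP to B3LYP-D3(BJ)/def2-TZVP//B3LYP-D3(BJ)/def2-SVP moves the barrier, counted from the reactant at its lowest located minimum, by 0.0 kcal/mol, which counts as about the same. In electronic energy in the gas phase, the change from B3LYP-D3(BJ)/def2-SVP to M06-2X/6-311+G(d,p)//B3LYP-D3(BJ)/def2-SVP lowers the barrier, counted from the reactant at its lowest located minimum, by 1.9 kcal/mol.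

Where does the step lead? The calculation finds a 1.4 kcal/mol reaction energy in electronic energy between the minima at the two ends of the path at B3LYP-D3(BJ)/def2-SVP in the gas phase. The step carries a 1.5 kcal/mol reaction energy in electronic energy between the minima at the two ends of the path at ωB97M-V/def2-TZVP//B3LYP-D3(BJ)/def2-SVP in the gas phase.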